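Question: which bonds change, and between which atoms, in the step `O=[c:4]1[o:9][c:7](-c2ccc(Oc3ccccc3)o2)[n:1][s:2]1>>O=[C:4]=[O:9].c1ccc(Oc2ccc([C:7]#[N+:1][S-:2])o2)cc1`? The step drawn here, read from left to right, is a loss of carbon dioxide from a 1,3,4-oxathiazol-2-one to a nitrile sulfide.

Answer: two bonds have to break, C7-O9 and S2-C4, and two bonds that stay gain bond order, C7-N1 and C4-O9. The reactant is one neutral molecule with a five-membered heterocycle at its centre. Going round that ring, C4 is joined to O9, O9 to C7, C7 to N1, N1 to S2, and S2 back to C4. None of these five atoms bears a hydrogen, and none carries a formal charge as drawn. C4 is the carbonyl carbon of the ring: besides O9 and S2 it bears an unlabelled oxygen outside the ring, by a double bond. O9 and S2 have no substituent, and neither has N1, whose two neighbours are C7 and S2. C7 bears the one carbon substituent of the ring, a furan joined through a carbon next to the furan oxygen. The other carbon next to that furan oxygen bears a phenoxy group, whose oxygen links the furan to an unsubstituted phenyl ring. The furan, the phenoxy group and the phenyl ring stand outside the list of changing bonds, and they stay attached to C7 as drawn.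

Cutting the two breaking bonds opens the ring at two places and gives two molecules. One is carbon dioxide: C4 now bears two double bonds, one of them C4-O9, and it has lost its bond to sulfur. In the other, C7-N1 is a triple bond, C7 has lost its bond to oxygen, N1 carries a formal positive charge, and S2 is a terminal sulfur with a formal negative charge.

Both barriers count from the reactant at its lowest located minimum, at B3LYP-D3(BJ)/def2-SVP, with geometries and harmonic frequencies of that level, as an ideal gas at 298.15 K and 1 atm; in this class one molecule passes through the saddle point. From electronic to Gibbs free energy a barrier adds three changes: zero-point energy, thermal enthalpy, and entropy times minus the temperature. This reaction's barrier: 32.3 kcal/mol in electronic energy, 30.4 kcal/mol in free energy; the correction is -1.9 kcal/mol. By itself the entropy term is -0.3 kcal/mol: on one molecule's way to the saddle point, translation and nearly all rotation stay as they were. Four in five of 197 counted reactions of the class show a correction from -4.0 kcal/mol to -2.9 kcal/mol, median -3.4 kcal/mol; here it lies over that range. For a further reaction of the class: its electronic barrier less 3.4 kcal/mol, margin 0.6 kcal/mol: enough in at least four of five counted reactions. Here: 28.9 kcal/mol with the median correction, 30.4 kcal/mol by the calculation: 1.5 kcal/mol apart, outside the margin.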